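In `C/C(C1OCCO1)=[C:3]1\[CH2:8][C:4](=O)[O:1]1>>CC(C1OCCO1)=[C:3]=[CH2:8].O=[C:4]=[O:1]` the bonds to break are C8-C4 and O1-C3, while C8-C3 and C4-O1 each rise to a double bond. The step drawn here, read from left to right, is a loss of carbon dioxide from a 4-alkylidene beta-lactone to an allene. The reactant, `C/C(=[C:3]1\[CH2:8][C:4](=O)[O:1]1)C1OCCO1`, holds two rings. The four-membered lactone ring runs O1, C3, C8, C4 and back to O1. C4 is the carbonyl carbon of that ring, with its second oxygen outside the ring as a doubly bonded one. C8 is a methylene group with two hydrogens. C3 is bonded to O1 and C8 and carries an exocyclic double bond to the alkylidene carbon. That alkylidene carbon bears a methyl group and the second ring, a five-membered cyclic acetal with two oxygens and two methylene carbons, attached through the carbon between its oxygens. The allene, `[CH2:8]=[C:3]=C(C)C1OCCO1`, has C3 as its central carbon, bearing double bonds to C8 and to the alkylidene carbon, and C8 as its methylene end. The other product, `O=[C:4]=[O:1]`, is carbon dioxide, with C4 bearing O1 and the former carbonyl oxygen, each by a double bond. The two barriers told here count from the reactant at its lowest located minimum; in this class one molecule passes through the saddle point; all at B3LYP-D3(BJ)/def2-SVP, geometries and harmonic frequencies too, as an ideal gas at 298.15 K and 1 atm. Three terms lead from the electronic barrier to the free energy of activation: zero-point energy, thermal enthalpy, and minus the temperature times the entropy, each as a change. The electronic barrier of this step, 47.8 kcal/mol, becomes 45.3 kcal/mol in free energy: the correction amounts to -2.5 kcal/mol. By itself the entropy term is -0.2 kcal/mol: on one molecule's way to the saddle point, translation and nearly all rotation stay as they were. The class is counted over 60 steps: their median correction is -3.9 kcal/mol, and four in five of them fall between -4.5 kcal/mol and -3.1 kcal/mol; the step told here lies over that range. With 3.9 kcal/mol taken off, the electronic barrier met the barrier in free energy within 0.8 kcal/mol in at least four of five counted steps; the same serves for a further step of the class. Here: 43.9 kcal/mol with the median correction, 45.3 kcal/mol by the calculation: 1.4 kcal/mol apart, outside the margin.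

How often such an estimate holds was counted on some computed cases of the class; for further cases it may hold less often.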